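`CO[C@@H:1]1[C:6](=O)[CH:8]=[C:9]1c1cccnc1`

Right, I start with what sits where. C1 carries a methoxy group and one hydrogen. C6, next to it, is the carbonyl carbon. C8 carries one hydrogen. C9 carries a pyridine ring and is joined to C8 by the double bond of the small ring. The change as drawn is `CO[C@@H:1]1[C:6](=O)[CH:8]=[C:9]1c1cccnc1>>CO/[CH:1]=[C:9](/c1cccnc1)[CH:8]=[C:6]=O`.

The ring in the reactant has four members. I go round it and read C1, C6, C8, C9, then C1 again. On the right side that small ring is gone and an open chain stands in its place, so a ring bond must break. I compare the two sides bond by bond. C6-C1 breaks. C6-C8 rises to a double bond. C6 then holds two double bonds, one to oxygen and one to C8. C9-C1 rises to a double bond. C8-C9 drops to a single bond. That makes one bond broken, none formed and three bonds changing order. The methoxy group stays on C1, and the pyridine ring stays on C9. C1 is a stereocentre on the left and a doubly bonded carbon on the right.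

As drawn, from left to right, this step is an electrocyclic ring opening of a cyclobutenone to a vinylketene.

From these structures alone, what would one expect? The forecaster reasoned that the bond breaking and the rotation would run as one concerted motion. It expected one transition state with no intermediate, so the path should run in one stage. The forecaster thought the methoxy group on C1 would act as a strong donor and would rather rotate outward. It argued that the double bond as drawn would call for the opposite sense, with the methoxy group rotating inward. That inward motion should carry a penalty in the barrier. The forecaster judged that the pyridine ring on C9 would lend some stabilisation to the transition state. It thought the carbonyl at C6 would ease the opening as well, but it reasoned that neither help would offset the inward penalty. The forecaster reasoned that the transition state would be central. It expected the breaking bond to be stretched part of the way there. It pictured a partly delocalized pi system, neither reactant-like nor product-like.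

Now I turn to the calculation and walk the path. One convention comes in here: energies are given in electronic energy at B3LYP-D3(BJ)/def2-SVP in the gas phase, unless something else is named, and a barrier is counted from the minimum at the reactant end of the path. A second goes with it: the bond orders are of Wiberg's kind, in the IAO basis.

The bond to watch is the one that breaks, C6-C1. Where do its atoms stand on the climb? At 27% of the stretch of the path in which the bonds change the electronic energy at B3LYP-D3(BJ)/def2-SVP in the gas phase is 26.1 kcal/mol above the minimum at the reactant end of the path, with C6-C1 at 1.90 Å (bond order 0.67).

Next I want the top of the path. Where along the stretch does it sit? The transition state comes at 51% of the stretch of the path in which the bonds change. And where is the breaking bond against that mark? C6-C1 is half changed at 46% of that stretch. The blind forecast that the transition state would be central holds: judged by how far the bond changes have come, the transition state is central.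

How high is that top? The calculation gives a barrier in electronic energy above the minimum at the reactant end of the path at B3LYP-D3(BJ)/def2-SVP in the gas phase that comes to 33.1 kcal/mol. Beside it stands a barrier in electronic energy above the minimum at the reactant end of the path at ωB97M-V/def2-TZVP//B3LYP-D3(BJ)/def2-SVP in the gas phase that comes to 37.4 kcal/mol. On the height: the blind forecast of 36.0 kcal/mol for the barrier in electronic energy above the minimum at the reactant end of the path at B3LYP-D3(BJ)/def2-SVP in the gas phase came out 2.9 kcal/mol too high.

And the shape of the path? The blind forecast that the path would run in one stage holds: the path runs in one stage.

I cross the top now and read the same bond on the far side. At 74% of the stretch of the path in which the bonds change the electronic energy at B3LYP-D3(BJ)/def2-SVP in the gas phase is 27.4 kcal/mol above the minimum at the reactant end of the path, with C6-C1 at 2.33 Å (bond order 0.18). At 74% of that stretch the path is not yet at its end: the energy there lies 26.0 kcal/mol above the minimum at the product end of the path. The step carries a reaction energy of 1.4 kcal/mol in electronic energy between the minima at the two ends of the path at B3LYP-D3(BJ)/def2-SVP in the gas phase.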